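Which bonds have to be made, and which have to be broken? Take the labels from the reaction as drawn: `COC(=O)[c:1]1[cH:8][cH:4]oc(=O)[cH:9]1.C[C:6]#[CH:5]>>COC(=O)[C:1]1=[CH:8][C@@H:4]2OC(=O)[C@H:9]1[CH:5]=[C:6]2C`. As drawn, from left to right, this step is a Diels-Alder reaction of a 2-pyrone with an alkyne.

So what are the two molecules? The pyrone, `COC(=O)[c:1]1[cH:8][cH:4]oc(=O)[cH:9]1`, is a six-membered ring of five carbons and one oxygen. C4 carries a hydrogen and is bonded to the ring oxygen; that oxygen is bonded to the ring's carbonyl carbon, and C9, with a hydrogen of its own, stands next to the carbonyl carbon. C1 bears the methyl ester group, C8 a hydrogen. The alkyne, `[CH:5]#[C:6]C`, is propyne: C5 is the terminal carbon with its hydrogen, C6 carries the methyl group, and the two share a triple bond.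

Now the bonds. Written with localised bonds, the pyrone ring holds two carbon-carbon double bonds, C9-C1 and C8-C4, joined through the single bond C1-C8. Two new bonds form: C9-C5 at the hydrogen-bearing end of the alkyne, and C4-C6 at its methyl-bearing end. Which of the old bonds change? C9-C1 drops to a single bond, C8-C4 drops to a single bond, C1-C8 rises to a double bond, and C5-C6 drops from triple to double. And what breaks? As drawn, no bond breaks.

The product, `COC(=O)[C:1]1=[CH:8][C@@H:4]2OC(=O)[C@H:9]1[CH:5]=[C:6]2C`, has a new six-membered carbocycle running through C1, C8, C4, C6, C5 and C9, and the lactone link of oxygen and carbonyl carbon now bridges C4 and C9. C4 now bears its hydrogen, the oxygen, C8 and C6; C9 bears its hydrogen, the carbonyl carbon, C1 and C5. C5 keeps its hydrogen, C6 its methyl group, and C1 its ester group on the new double bond to C8.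

Electronic energies in the gas phase, barriers from the separated molecules; both levels on geometries from B3LYP-D3(BJ)/def2-SVP. At M06-2X/def2-TZVP this step's barrier is 22.8 kcal/mol, at ωB97M-V/def2-TZVP 22.6 kcal/mol: a move by -0.2 kcal/mol. Among the 163 steps of its class computed alike the median move is -0.5 kcal/mol; between -1.0 kcal/mol and -0.1 kcal/mol lie eight of ten: this step lies inside that span. A small median move, -0.5 kcal/mol: what counts on a next step of this class computed alike is the allowance, 0.5 kcal/mol around the barrier at M06-2X/def2-TZVP with the median added: it held in eight of ten or more of these steps. For this step the sum is 22.3 kcal/mol and the barrier at ωB97M-V/def2-TZVP 22.6 kcal/mol: 0.3 kcal/mol apart, within the allowance; without the median added the miss is 0.2 kcal/mol; this step is itself among the 163 steps counted.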